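`n1cc2[n:5]([c:6]([n:8]1)-[c:7]1[cH:1]ccc[c:4]1Cl)[n:3]c(c2-c1c(cccc1)F)OCc1n(ncn1)C`, case A, is read here from its methyl end. That methyl group sits on a nitrogen of a triazole ring; a carbon of the triazole carries a methylene, and the methylene leads through an oxygen to a fused pair of aromatic rings. One ring of that pair carries a fluorophenyl group, and the other holds C6, which is bonded to C7 of a benzene ring. C6-C7 is the moving part. OrbMol v2 (a neural network potential) produced both energies and geometries. The task for each molecule is to find which atoms meet as the rings pass through a common plane, and what each of those atoms carries. The step, each time, is the passage of two linked aromatic rings through a common plane. Of the four atoms beside the axis of case A, N5 belongs to a fused ring, N8 is bare, C4 bears a chlorine and C1 bears a hydrogen. Going through the plane brings N5 of case A past C1 and N8 past C4.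

`O=c1[nH]c([n:10][c:9]2[n:13]([n:15]cc12)-[c:16]1[c:11](F)cc(c[cH:14]1)F)-c1ccc(OC(C)(C(=O)OCC)C)cc1`, case B, is read from its ethyl end. An ethyl ester leads to a carbon with a pair of methyl groups, and that carbon is bonded through an oxygen to a benzene ring. The opposite position of this ring carries a fused pair of rings, a lactam ring joined to a pyrazole. N13 of the pyrazole is bonded to C16 of a second benzene ring, and N13-C16 is the moving part. Next to the axis of case B, C9 belongs to a fused ring, N15 is bare, C11 bears a fluorine and C14 bears a hydrogen. Going through the plane brings C9 of case B past C14 and N15 past C11.

`[cH:23]1cc(Br)cc2[c:24]1[n:18](-[c:19]1[c:17](ccc[cH:22]1)C(NNc1nccnc1)=O)[cH:20]c2`, case C, is read from its pyrazine end. The pyrazine ring is bonded to a nitrogen of a hydrazide chain, and the carbonyl of that chain sits on C17 of a benzene ring. C19, the neighbour of C17 on that ring, is bonded to N18 of a bromoindole, and N18-C19 is the moving part. Around N18-C19 of case C, C20 bears a hydrogen, C24 belongs to a fused ring, C22 bears a hydrogen and C17 bears an acyl carbon. Going through the plane brings C24 of case C past C22 and C20 past C17.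

How, then, do the barriers of these molecules rank? Take the geometry along each path first. The angle between the two ring planes of case A is about 70° in the first minimum, 1° at the saddle and about 65° in the second minimum. Where N5 of case A passes C1, the nearest approach is N3···H1 at 2.03 Å. The potential was fitted to ωB97M-V in def2-TZVPD. The twist of one ring against the other of case B reads 2° at the saddle point, against about 55° in the first minimum and about 60° in the second minimum. Where C9 of case B passes C14, N10···H14 closes to 2.15 Å at the saddle. In the first minimum the twist of one ring against the other of case C is about 65°, at the transition state 1°, in the second minimum about 55°. Where C24 of case C passes C22, H23···H22 closes to 1.66 Å in the transition structure.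

Gas-phase electronic energy is meant, measured from the first minimum. The profiles give a 9.6 kcal/mol barrier for case A. One starting conformer of each molecule was followed. The remaining paths yield a climb of 4.3 kcal/mol to the saddle point for case B and a saddle point 14.7 kcal/mol above the start for case C. The end of case A lies at 0.7 kcal/mol against the start, which counts as level. The end of case B lies at 0.2 kcal/mol against the start, which counts as level. A single saddle point was found per molecule, and others may exist. The end of case C lies 3.1 kcal/mol above the start. Ranked by rising barrier: case B, case A, case C. The axis of case A joins carbon to carbon, and the axes of case B and case C join nitrogen to carbon. These are different molecules, so a gap in barrier need not come from the axis alone.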